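I look at `CC[C@@H:3](C)[NH:8][CH:5]=[O:9]` and begin with the forecaster's first thought. The forecaster pictured a ring of five reacting atoms: H3, C3, N8, C5 and H5. The forecaster reasoned that three sigma bonds must be paid for. It reasoned that two of them are strong bonds from carbon to hydrogen of low polarity, and that the third is a stiffened amide bond. Making dihydrogen from two carbon-bound hydrogens should be hard, the forecaster argued, since neither hydrogen would be markedly protic or hydridic. It thought that some polarity match could help. H3 might leave with hydride character, and H5 might take on some protic character. The forecaster concluded that the barrier should be very high, and it expected the functional to take something off it.

Next, the lengths. The forecaster expected the two hydrogens to be fairly close at the transition state, because it thought that dihydrogen formation would drive the process. It expected their distance to be stretched against that of dihydrogen itself. The amide bond should be noticeably lengthened from its reactant value, the forecaster thought. It should not be wholly broken, the forecaster argued, since the nitrogen lone pair would shift toward C3 only as the hydride departs.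

Then the look of the saddle point. The forecaster judged the hydrogen-hydrogen bond to be largely made and both bonds from carbon to hydrogen to be strongly stretched. It concluded that the transition state would be late.

Now I read the drawing myself. What must happen? The whole change is `CC[C@@H:3](C)[NH:8][CH:5]=[O:9]>>[O+:9]#[C-:5].[H]/[N:8]=[C:3](/C)CC.[H][H]`. H3 sits on C3. H5 sits on C5. N8 joins C3 to C5, and O9 is double-bonded to C5. H3-H5 forms. C5-H5 breaks. C3-H3 breaks. N8-C5 breaks. C3-N8 rises to a double bond, and C5-O9 rises to a triple bond. The products are `[C-]#[O+]`, `[H]/N=C(/C)CC` and `[H][H]`. I commit to that list and turn to the calculation.

The energies at B97-D3/def2-mSVP are electronic energies in the gas phase, each side as the set optimised it, the molecules of a side together as one complex: the energies and the saddle point come from the data set of Grambow, Pattanaik and Green, which checked that the motion of the imaginary mode fits the bonds that change and reports no path followed down from the saddle point. Ours, at B3LYP-D3(BJ)/def2-SVP on the set's geometries, are the bond orders (Wiberg, IAO basis), the IAO charges and any energy named at that level.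

I take the new bond to begin with. The optimised saddle point has H3-H5 at 0.87 Å at the transition state. On that distance: the forecast of 1.00 Å for H3-H5 came out 0.13 Å too long, which counts as a hit. For reference, the computed value on the other side is H3-H5 at 0.75 Å in the products' complex.

Now the amide bond. I find N8-C5 at 1.37 Å in the reactant. At the saddle point the structure shows N8-C5 at 1.77 Å at the transition state. The forecast of 1.60 Å for N8-C5 came out 0.17 Å too short.

The two bonds to hydrogen come next. In the reactant I read C5-H5 at 1.11 Å in the reactant and C3-H3 at 1.10 Å. At the saddle point, C3-H3 at the transition state, 1.67 Å, is longer than C5-H5, 1.62 Å. Their bond orders: the bond order of C5-H5 at the transition state, 0.30, and that of C3-H3, 0.28, are about the same.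

What do the two bonds that only change order show? The Wiberg analysis gives C5-O9 with a bond order of 2.19 at the transition state and C3-N8 with a bond order of 1.44.

How far has each bond come? For the hydrogens, H3-H5 has made 61% of its change in bond order. For the amide bond, N8-C5 has made 51% of its change in bond order. For the two bonds from carbon to hydrogen, C5-H5 has made 67% of its change in bond order, and C3-H3 has made 70% of its change in bond order. One summary figure remains: the four forming and breaking bonds have made 62% of their change in bond order on average. As to where the saddle point lies, the blind forecast that the transition state would be late holds: the transition state is late.

A check on the stationary point itself. Its vibrational analysis has a single imaginary frequency of 884i cm-1.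

Energies now. How high is everything? The two sides differ by a reaction energy that comes to 41.9 kcal/mol. The way back has a reverse barrier of 31.8 kcal/mol above the products' complex. The forward climb is a barrier above the reactant that comes to 73.7 kcal/mol. On this height, the blind forecast of 90.0 kcal/mol for the barrier came out 16.3 kcal/mol too high.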